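In `COCc1cccc[n:3]1` the ring nitrogen N3 has a ring carbon on each side, and one of these two carbons bears a methoxymethyl group. In `C[CH:2](C)[Br:1]` the carbon C2 bears two methyl groups and the bromine Br1. The step is drawn as `COCc1cccc[n:3]1.C[CH:2](C)[Br:1]>>COCc1cccc[n+:3]1[CH:2](C)C.[Br-:1]`. N3-C2 forms and C2-Br1 breaks. On the right, N3 carries a formal positive charge and the isopropyl group, while bromine stands alone as an anion. The methoxymethyl group stays on its ring carbon.

As drawn, from left to right, this step is a Menshutkin-type alkylation of an azine at nitrogen by an alkyl halide.

From the structures alone, substitution at a carbon with two methyl groups should be slower than at a primary carbon. The forecaster reasoned that the nucleophile would have to approach C2 past both of these groups. It judged that the methoxymethyl group would do little to the basicity of N3 through the ring. The forecaster expected that group to hinder the transition state instead, since it would have to accommodate the isopropyl fragment beside N3. The forecaster assumed that the ether oxygen would lie too far from C2 to assist. Both features should push the barrier well above that of a simple methyl transfer.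

The forecaster then turned to the energy of the whole step. It reasoned that the polar medium would stabilise the separated ions substantially. It also reasoned that the strong new carbon-nitrogen bond would be offset by the lost carbon-bromine bond and by the cost of separating charge. The forecaster concluded that the step would be modestly exothermic.

For what follows, the level is ωB97M-V/def2-TZVP//B3LYP-D3(BJ)/ma-def2-SVP (with p functions on hydrogen) in a conductor-like polarizable continuum model of acetonitrile and the energies are given in electronic energy, unless something else is named; a barrier is counted from the separated molecules; the geometries were optimised in that medium too. For this saddle point the calculation finds a barrier in electronic energy above the separated molecules at ωB97M-V/def2-TZVP//B3LYP-D3(BJ)/ma-def2-SVP (with p functions on hydrogen) in a conductor-like polarizable continuum model of acetonitrile that comes to 18.8 kcal/mol. The blind forecast of 27.0 kcal/mol for the barrier in electronic energy above the separated molecules at ωB97M-V/def2-TZVP//B3LYP-D3(BJ)/ma-def2-SVP (with p functions on hydrogen) in a conductor-like polarizable continuum model of acetonitrile lies 8.2 kcal/mol over the calculated value.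

The separated molecules are one starting point of the count. The two partners also form a complex, and this minimum at the reactant end of the path is a second starting point. Counted from there, the same saddle point has a barrier in electronic energy above the complex of the two partners at ωB97M-V/def2-TZVP//B3LYP-D3(BJ)/ma-def2-SVP (with p functions on hydrogen) in a conductor-like polarizable continuum model of acetonitrile that comes to 23.2 kcal/mol.

The two zeros can also be compared at the level used for the geometries. Counted from the complex of the two partners the barrier in electronic energy at B3LYP-D3(BJ)/ma-def2-SVP (with p functions on hydrogen) in a conductor-like polarizable continuum model of acetonitrile is 5.2 kcal/mol higher than counted from the separated molecules. One caution: in a basis of this size each partner borrows the other's basis functions once the two are close, which lowers the complex and the transition state by a few kcal/mol against the separated molecules (basis-set superposition).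

The structures can stay fixed while the functional and the basis set change. Across these levels, the barrier in electronic energy above the separated molecules in a conductor-like polarizable continuum model of acetonitrile, always with the saddle point and the minima on both sides as optimised at B3LYP-D3(BJ)/ma-def2-SVP (with p functions on hydrogen), comes to 12.4 kcal/mol at B3LYP-D3(BJ)/ma-def2-SVP (with p functions on hydrogen), 13.7 kcal/mol at B3LYP-D3(BJ)/def2-TZVP, 19.8 kcal/mol at M06-2X/def2-TZVP, 18.3 kcal/mol at ωB97X-D/def2-TZVP and 18.8 kcal/mol at ωB97M-V/def2-TZVP.

There remains the place where the step leads. The step has a -15.6 kcal/mol reaction energy in electronic energy between the separate, relaxed molecules of the two sides at ωB97M-V/def2-TZVP//B3LYP-D3(BJ)/ma-def2-SVP (with p functions on hydrogen) in a conductor-like polarizable continuum model of acetonitrile. The blind forecast of -4.0 kcal/mol for the reaction energy in electronic energy between the separate, relaxed molecules of the two sides at ωB97M-V/def2-TZVP//B3LYP-D3(BJ)/ma-def2-SVP (with p functions on hydrogen) in a conductor-like polarizable continuum model of acetonitrile lies 11.6 kcal/mol over the calculated value. The path has a -15.9 kcal/mol reaction energy in electronic energy between the minima at the two ends of the path at ωB97M-V/def2-TZVP//B3LYP-D3(BJ)/ma-def2-SVP (with p functions on hydrogen) in a conductor-like polarizable continuum model of acetonitrile. The same path also has a -18.9 kcal/mol reaction energy in electronic energy between the minima at the two ends of the path at B3LYP-D3(BJ)/ma-def2-SVP (with p functions on hydrogen) in a conductor-like polarizable continuum model of acetonitrile.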